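`C[CH:9]=[N+:2]=[N-:5].CCOC(=O)[C:4]#[CH:6]`

Five atoms make up the ring in which the bonds change: C9, N2 and N5 from the diazo compound, C6 and C4 from the alkyne. The step as drawn is `C[CH:9]=[N+:2]=[N-:5].CCOC(=O)[C:4]#[CH:6]>>CCOC(=O)[C:4]1=[CH:6][C@@H:9](C)[N:2]=[N:5]1`. The step drawn here, read from left to right, is a 1,3-dipolar cycloaddition of a diazo compound to an alkyne.

I read the partners the way I read any pair of starting materials. In `C[CH:9]=[N+:2]=[N-:5]`, C9 carries a methyl group and one hydrogen and is joined to N2, which bears the formal plus charge; N5 is the terminal atom and bears the formal minus charge. In `[CH:6]#[C:4]C(=O)OCC`, C4 carries the ethyl ester group, and C6, the other alkyne carbon, carries a hydrogen.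

Now the other side of the arrow, `CCOC(=O)[C:4]1=[CH:6][C@@H:9](C)[N:2]=[N:5]1`. Going round its ring, the order is C4, C6, C9, N2, N5 and back to C4. No atom is lost: the product holds every atom of both partners. C9 is now bonded to C6 and N5 to C4, so two new bonds close the ring. C9-C6 forms, and N5-C4 forms. C9-N2 drops to a single bond. C6-C4 goes from a triple bond to a double bond, and the ester group stays on C4. N2-N5 is drawn as a double bond on both sides of the arrow.

For the bond figures, bond orders are Wiberg bond orders in the IAO basis. For the energies, here the level is B3LYP-D3(BJ)/def2-SVP in the gas phase, energies are told in electronic energy and a barrier is measured from the complex of the two partners, save where something else is named.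

Follow C9-C6 and N5-C4 on the way up. Once 25% of the stretch of the path in which the bonds change lies behind, the electronic energy at B3LYP-D3(BJ)/def2-SVP in the gas phase has come to 11.5 kcal/mol above the complex of the two partners; C9-C6 measures 2.21 Å (bond order 0.28), N5-C4 measures 2.56 Å (0.14).

Where does the transition state lie? The transition state comes at 28% of the stretch of the path in which the bonds change.

How high does the climb reach? The calculation gives a barrier of 11.7 kcal/mol above the complex of the two partners, in electronic energy at B3LYP-D3(BJ)/def2-SVP in the gas phase. Beside it stands a barrier of 12.9 kcal/mol above the complex of the two partners, in electronic energy at ωB97M-V/def2-TZVP//B3LYP-D3(BJ)/def2-SVP in the gas phase.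

Which of the two new bonds has come further at that point? C9-C6 is further along than N5-C4 at the transition state.

Do C9-C6 and N5-C4 change together or one after the other? Along the path C9-C6 changes before N5-C4.

And where on the way does each of them reach the middle of its change? C9-C6 reaches half of its change at 38% of the stretch of the path in which the bonds change, and N5-C4 reaches half of its change at 65% of that stretch. Along the path the bonds change in one stage.

Back to C9-C6 and N5-C4 on the other side of the barrier. Once 99% of the stretch of the path in which the bonds change lies behind, the electronic energy at B3LYP-D3(BJ)/def2-SVP in the gas phase has come to 41.9 kcal/mol below the complex of the two partners; C9-C6 measures 1.52 Å (bond order 1.00), N5-C4 measures 1.53 Å (0.99). The point at 99% of that stretch is not the path's end: its energy stands 10.7 kcal/mol above the minimum at the product end of the path. The step has a reaction energy that comes to -52.6 kcal/mol between the minima at the two ends of the path, in electronic energy at B3LYP-D3(BJ)/def2-SVP in the gas phase.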